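Which groups sit at the reacting atoms in `Fc1ccc(/[N:1]=[CH:7]/[O:4][c:6]2ccccc2)cc1>>Fc1ccc([N:1]([CH:7]=[O:4])[c:6]2ccccc2)cc1`? A para-fluorophenyl ring stands on N1, and an unsubstituted phenyl ring is attached through its carbon C6 to O4. C7, between N1 and O4, bears a single hydrogen.

As drawn, from left to right, this step is a Chapman rearrangement.

What is each molecule? The reactant, `Fc1ccc(/[N:1]=[CH:7]/[O:4][c:6]2ccccc2)cc1`, is an imidate: N1 is double-bonded to C7, and C7 is single-bonded to O4, which links it to the phenyl ring. The product, `[O:4]=[CH:7][N:1]([c:6]1ccccc1)c1ccc(F)cc1`, is a formamide: C7 with its hydrogen is a formyl group on N1, and N1 is a tertiary nitrogen bearing two aryl rings.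

Which bonds are new on the product side, and which are gone? C6-N1 forms, and C6-O4 breaks. C6 is the atom at which both of these changes occur: it is bonded to O4 on the left and to N1 on the right.

What becomes of the bonds at C7? O4-C7 rises to a double bond, the carbonyl of the formamide. C7-N1 drops to a single bond.

What else stands at the reacting atoms? The ring positions flanking C6 carry only hydrogen, as do those flanking the ring carbon on N1. Neither N1 nor O4 bears a hydrogen, and no atom on either side carries a formal charge.

Both reaction energies are differences between the reactant and the product, each at its lowest located minimum, product side less reactant side; the geometries, the harmonic frequencies and the energies all come from one level, B3LYP-D3(BJ)/def2-SVP in the gas phase; throughout this class one molecule becomes another. The correction of this step is +0.3 kcal/mol: its reaction energy is -17.9 kcal/mol in electronic energy and -17.6 kcal/mol with zero-point energy. Zero-point energy is what vibrations hold even at absolute zero; as many molecules leave as entered, and what changes is how stiff the vibrations are. Over all 14,077 computed steps in which one molecule becomes another, whatever their class, none larger than 26 non-hydrogen atoms, the median correction is 0.0 kcal/mol, four in five from -0.9 kcal/mol to +1.8 kcal/mol; so a step of no known class is estimated by its electronic reaction energy unchanged, with 1.8 kcal/mol as the margin. Within the class, over 151 counted steps, the correction has its median at +0.6 kcal/mol; +0.3 kcal/mol to +0.8 kcal/mol holds four of five; this step's own correction lies at the lower end of that range. To estimate the reaction energy with zero-point energy of a further step of this class, add 0.6 kcal/mol to its electronic reaction energy and allow 0.3 kcal/mol, that range's farthest reach from its median; a margin here is on the correction alone, not on the reaction energy's own accuracy. On this step the coarser rule adds nothing: -17.9 kcal/mol against -17.6 kcal/mol computed, 0.3 kcal/mol apart, inside the coarser rule's margin of 1.8 kcal/mol. Worked with the class's median, -17.9 kcal/mol plus 0.6 kcal/mol comes to -17.3 kcal/mol, 0.3 kcal/mol from the computed -17.6 kcal/mol, inside the class's margin of 0.3 kcal/mol; of the two rules neither lands nearer.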